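The starting material `N#C[C@H]1[CH2:4][NH:6]1` is a three-membered ring of two carbons and one nitrogen. One ring carbon carries the cyano group. The other ring carbon, C4, is a methylene, and it is bonded directly to the ring nitrogen N6, which bears one hydrogen of its own. With labels the step is written `N#C[C@@H]1[NH:6][CH2:4]1>>N#C[C@@H]1[NH2+:6][CH-:4]1`.

What has to happen can be read straight from the drawing. The hydrogen H4 leaves C4 and ends up on the neighbouring N6. So C4-H4 breaks and N6-H4 forms, and nothing else in the skeleton is redrawn. In the product `N#C[C@H]1[CH-:4][NH2+:6]1` the nitrogen holds two hydrogens and a formal positive charge, while C4 keeps one hydrogen and a formal negative charge. The two charges sit on atoms that are bonded to each other, and the cyano group stays on the other carbon, one position away from C4.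

At the saddle point the reacting atoms C4, H4 and N6 form a ring of three atoms, the hydrogen bridging two atoms that are already joined.

For somebody planning chemistry around this ring, the questions are plain. How high is the climb for moving a hydrogen across one bond in this way? How much energy does the charge-separated product hold compared with the starting ring? And how much does the barrier move when the same structures are evaluated at another level?

A word on conventions comes before any number: what follows is electronic energy at B3LYP-D3(BJ)/def2-SVP in the gas phase wherever nothing else is named, with each barrier counted from the minimum at the reactant end of the path.

For the cost of the product, the calculation gives a 53.9 kcal/mol reaction energy in electronic energy between the minima at the two ends of the path at B3LYP-D3(BJ)/def2-SVP in the gas phase.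

The other two levels are single points on those same optimised structures. Going through them by name, the calculation finds that the barrier in electronic energy above the minimum at the reactant end of the path in the gas phase, always with the saddle point and the minima on both sides as optimised at B3LYP-D3(BJ)/def2-SVP, comes to 70.4 kcal/mol at B3LYP-D3(BJ)/def2-SVP, 70.8 kcal/mol at B3LYP/def2-SVP and 69.4 kcal/mol at ωB97M-V/def2-TZVP.

One of these levels differs from the geometry's own only in the dispersion correction, and here the calculation finds that at B3LYP-D3(BJ)/def2-SVP, in electronic energy, the D3(BJ) dispersion term moves the barrier, counted from the minimum at the reactant end of the path, by 0.3 kcal/mol, which counts as about the same.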